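`C[Si](C)(C)C[CH2:7][C:5](=O)[CH:2]=[N+:6]=[N-:4]`

The forecaster judged this step to be a Wolff rearrangement of an alpha-diazo ketone. It reasoned that C2 should lose dinitrogen and that C7 should migrate from C5 to C2 in one concerted event. The forecaster thought that the three bond changes would run out of step. It argued that cleavage of the carbon-nitrogen bond should lead, because the diazonium-like fragment would be a very good leaving group and the electron deficiency developing at C2 would pull the migrating group across. The forecaster assumed that a primary alkyl chain would migrate less readily than an aryl group or a hydrogen. It reasoned that the silyl group on the chain should donate electron density into the developing electron-poor centre, and that this donation should stabilise the bridging arrangement and lower the barrier relative to a plain alkyl chain. The forecaster expected a barrier typical of concerted dinitrogen loss with an accompanying alkyl shift. It expected C2-N6 to be strongly elongated at the transition state, with dinitrogen largely departed. It expected C7-C5 to be stretched modestly, since migration would be just beginning. The forecaster concluded that one coordinate far advanced and the other barely started should make the transition state central, roughly midway along the path.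

The reactant is `C[Si](C)(C)C[CH2:7][C:5](=O)[CH:2]=[N+:6]=[N-:4]`. C5 is its carbonyl carbon and is bonded to C7, the methylene end of the chain that carries the silyl group; C2 stands next to C5 and is bonded to N6, which is bonded to the terminal N4. In the products C7 is bonded to C2, C5 is the central carbon of the ketene, and N6 and N4 leave as dinitrogen. Two bonds break, C7-C5 and C2-N6, and one forms, C7-C2.

The departure of dinitrogen shows in one distance, and the optimised structures have C2-N6 at 1.31 Å at the reactant end of the path and C2-N6 at 2.14 Å at the transition state. The forecast of 2.10 Å for C2-N6 is 0.04 Å shorter than the calculated value and counts as a hit. Turning to the bond that C7 gives up, the computed structures have C7-C5 at 1.53 Å at the reactant end of the path and C7-C5 at 1.60 Å at the transition state. The forecast of 1.70 Å for C7-C5 is 0.10 Å longer than the calculated value and counts as a hit. The bond that C7 takes up completes the geometry, with C7-C2 at 2.24 Å and C7-C2 at 1.52 Å at the product end of the path. At the migrating carbon, C7-C5 at the transition state, 1.60 Å, is shorter than C7-C2, 2.24 Å.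

The height of the step is the next question. For the energies, what follows is electronic energy with zero-point energy at ωB97M-V/def2-TZVP on geometries from B3LYP-D3(BJ)/def2-SVP in the gas phase wherever nothing else is named, with each barrier counted from the minimum at the reactant end of the path. Keeping the structures of the saddle point and of the minima on both sides as B3LYP-D3(BJ)/def2-SVP gave them, the barrier in electronic energy with zero-point energy above the minimum at the reactant end of the path in the gas phase is 40.0 kcal/mol at B3LYP-D3(BJ)/def2-SVP, 36.9 kcal/mol at B3LYP-D3(BJ)/6-31G(d), 34.3 kcal/mol at M06-2X/def2-TZVP, 35.1 kcal/mol at ωB97X-D/def2-TZVP and 30.2 kcal/mol at ωB97M-V/def2-TZVP. The blind forecast of 29.0 kcal/mol for the barrier in electronic energy with zero-point energy above the minimum at the reactant end of the path at ωB97M-V/def2-TZVP//B3LYP-D3(BJ)/def2-SVP in the gas phase lies 1.2 kcal/mol under the calculated value and counts as a hit. Across the step, the calculation gives a reaction energy of -35.5 kcal/mol in electronic energy with zero-point energy between the minima at the two ends of the path at ωB97M-V/def2-TZVP//B3LYP-D3(BJ)/def2-SVP in the gas phase. The surrounding medium can be added to the picture. Going from the gas phase to a conductor-like polarizable continuum model of acetonitrile at B3LYP-D3(BJ)/def2-SVP, in electronic energy, lowers the barrier, counted from the reactant at its lowest located minimum, by 1.3 kcal/mol. Going from the gas phase to the SMD (solvation model based on density) continuum model of acetonitrile at B3LYP-D3(BJ)/def2-SVP, in electronic energy, moves the barrier, counted from the reactant at its lowest located minimum, by 0.3 kcal/mol, which counts as about the same.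

What remains is the look of the transition state. For this question, the charges are IAO charges and the bond orders are of Wiberg's kind, in the IAO basis, at B3LYP-D3(BJ)/def2-SVP. The bond order of C2-N6 at the transition state, 0.25, is smaller than that of C7-C5, 0.80, and the bond that forms has a bond order of 0.17 for C7-C2 at the transition state. The two remaining bonds of the reacting core appear with a bond order of 1.36 for C5-C2 and a bond order of 2.95 for N6-N4. On the nitrogen attached to C2, the calculation has N6 with a charge of 0.26 e at the reactant end of the path and N6 with a charge of 0.06 e at the transition state. The saddle point has a single imaginary frequency of 304i cm-1. C2-N6 makes up 74% of the stretching of the three forming and breaking bonds in the imaginary mode, and C7-C2 makes up 22% of the stretching of the three forming and breaking bonds in the imaginary mode. C2-N6 stands at 82% of its change in bond order at the transition state. For the two bonds at the migrating carbon, C7-C2 stands at 16% of its change in bond order, and C7-C5 stands at 18% of its change in bond order. On average the three forming and breaking bonds stand at 39% of their change in bond order, and the structure has a synchronicity of 0.44 at the transition state. Along the path the bonds change in one stage, and along the path C7-C2 lags behind C2-N6. The blind forecast that the transition state would be central does not hold: this is an early transition state.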